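The bonds at stake in `CC[N+:5](=[CH2:7])[O-:8].C[C:2]#[C:6]c1ccco1>>CC[N:5]1[CH2:7][C:6](c2ccco2)=[C:2](C)[O:8]1` can be read off the two sides. Two bonds form, C7-C6 and O8-C2, and no bond is drawn as breaking outright. C7-N5, drawn double on the left, drops to a single bond; C6-C2, drawn triple in the alkyne, stands double in the product. The step drawn here, read from left to right, is a 1,3-dipolar cycloaddition of a nitrone to an alkyne.

The drawn structures also name the atoms that take part. N5 carries the ethyl group and a formal positive charge, O8 carries a formal negative charge, and C7 is the methylene end. Across from them, C2 carries the methyl group and C6 the furan ring. In the product, N5, C7, C6, C2 and O8 make up a ring of five atoms, with the ethyl group still on N5, and the formal charges of the left side are gone.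

The saddle point and the minima on both sides were optimised at B3LYP-D3(BJ)/def2-SVP; every other level in this discussion is a single point on those geometries. At the saddle point the reacting atoms form a ring of five atoms. Two questions remain open. How high does this saddle point lie, and how far does that number differ from one level to another? And what energy separates the two sides of the reaction at each level? The setting, unless another is named: electronic energy, B3LYP-D3(BJ)/def2-SVP, the gas phase, with a barrier measured from the separated molecules.

Among the single points, with B3LYP-D3(BJ)/def2-SVP as the reference, M06-2X/6-311+G(d,p)//B3LYP-D3(BJ)/def2-SVP gives a barrier, counted from the separated molecules, that is 4.0 kcal/mol higher, in electronic energy in the gas phase. With the basis set changed, with B3LYP-D3(BJ)/def2-SVP as the reference, M06-2X/def2-TZVP//B3LYP-D3(BJ)/def2-SVP gives a barrier, counted from the separated molecules, that is 6.0 kcal/mol higher, in electronic energy in the gas phase. Turning to the second functional, with B3LYP-D3(BJ)/def2-SVP as the reference, ωB97X-D/6-311+G(d,p)//B3LYP-D3(BJ)/def2-SVP gives a barrier, counted from the separated molecules, that is 5.5 kcal/mol higher, in electronic energy in the gas phase. Its partner with the other basis set completes the series: with B3LYP-D3(BJ)/def2-SVP as the reference, ωB97X-D/def2-SVP//B3LYP-D3(BJ)/def2-SVP gives a barrier, counted from the separated molecules, that is 2.6 kcal/mol higher, in electronic energy in the gas phase.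

The barriers themselves come next, in the same order of levels, beginning with the geometry's own level. In the calculation, with the saddle point and the minima on both sides kept as optimised at B3LYP-D3(BJ)/def2-SVP, the barrier in electronic energy above the separated molecules in the gas phase comes to 6.3 kcal/mol at B3LYP-D3(BJ)/def2-SVP, 10.3 kcal/mol at M06-2X/6-311+G(d,p), 12.3 kcal/mol at M06-2X/def2-TZVP, 11.8 kcal/mol at ωB97X-D/6-311+G(d,p) and 8.9 kcal/mol at ωB97X-D/def2-SVP.

The reaction energy is a separate question. It compares the nitrone and the alkyne, each relaxed on its own, with the relaxed ring of the product, and it is taken here in the same order of levels. The series opens with a reaction energy of -52.1 kcal/mol in electronic energy between the separate, relaxed molecules of the two sides at B3LYP-D3(BJ)/def2-SVP in the gas phase. The next level assigns the step a reaction energy of -51.8 kcal/mol in electronic energy between the separate, relaxed molecules of the two sides at M06-2X/6-311+G(d,p)//B3LYP-D3(BJ)/def2-SVP in the gas phase. Its partner with the other basis set gives a reaction energy of -50.2 kcal/mol in electronic energy between the separate, relaxed molecules of the two sides at M06-2X/def2-TZVP//B3LYP-D3(BJ)/def2-SVP in the gas phase. With the second functional, the calculation arrives at a reaction energy of -51.2 kcal/mol in electronic energy between the separate, relaxed molecules of the two sides at ωB97X-D/6-311+G(d,p)//B3LYP-D3(BJ)/def2-SVP in the gas phase. The series closes with a reaction energy of -57.4 kcal/mol in electronic energy between the separate, relaxed molecules of the two sides at ωB97X-D/def2-SVP//B3LYP-D3(BJ)/def2-SVP in the gas phase.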